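Which way round does the aldehyde add to this diene, and how high is the climb each way? Start with the structures. You have `C[C:3](=[CH2:9])[C:5](F)=[CH2:4]`, a four-carbon diene chain with a methyl group on C3 and a fluorine on C5, and you have `FC(F)(F)[CH:7]=[O:2]`, an aldehyde that carries a trifluoromethyl group on C7. The diene ends in two methylene groups, C4 and C9. The carbonyl group has two ends as well, C7 and O2. So there are two ways to pair them up.

In the one pairing C4-C7 forms and C9-O2 forms, and the ring you obtain is `C[C:3]1=[C:5](F)[CH2:4][C@H:7](C(F)(F)F)[O:2][CH2:9]1`. Two paths make these bonds: path 3, which is endo, and path 4, which is exo. In the other pairing C9-C7 forms and C4-O2 forms, and the ring is `C[C:3]1=[C:5](F)[CH2:4][O:2][C@H:7](C(F)(F)F)[CH2:9]1`. Again there are two paths: path 1 is endo and path 2 is exo. In each of the four transition states the reacting atoms form a ring of six atoms. Inside the diene the middle bond between C3 and C5 rises to a double bond on all four paths, while C3-C9, C4-C5 and the aldehyde's C7-O2 drop from double to single bonds.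

What is open, then? Which of the two new bonds has come further at each saddle point? How high is each barrier? Does the pairing or the endo and exo choice go with the gap?

Take the bonds to begin with; the bond orders are of Wiberg's kind, in the IAO basis, at B3LYP-D3(BJ)/def2-SVP. On path 3, C4-C7 stands at 49% of its change in bond order at the transition state of path 3, and C9-O2 stands at 26% of its change in bond order. You can read the position of this saddle point along the path too: the transition state of path 3 is early. Now path 2, with the other pairing. There C9-C7 stands at 48% of its change in bond order at the transition state of path 2, and C4-O2 stands at 32% of its change in bond order. As for its place along the path, the transition state of path 2 is central. On path 1, at the transition state of path 1, C9-C7 is further along than C4-O2. Turn to path 4: at the transition state of path 4, C9-O2 is less advanced than C4-C7.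

Now you need energies, and a convention for them: barriers are counted from the separated molecules; unless something else is named they are given in electronic energy, in the gas phase, at ωB97M-V/def2-TZVP//B3LYP-D3(BJ)/def2-SVP. Path 3 has a 15.7 kcal/mol barrier in electronic energy above the separated molecules at ωB97M-V/def2-TZVP//B3LYP-D3(BJ)/def2-SVP in the gas phase on path 3. Path 2 comes to a 19.5 kcal/mol barrier in electronic energy above the separated molecules at ωB97M-V/def2-TZVP//B3LYP-D3(BJ)/def2-SVP in the gas phase on path 2. Path 1 shows an 18.0 kcal/mol barrier in electronic energy above the separated molecules at ωB97M-V/def2-TZVP//B3LYP-D3(BJ)/def2-SVP in the gas phase on path 1. Path 4 has a 17.0 kcal/mol barrier in electronic energy above the separated molecules at ωB97M-V/def2-TZVP//B3LYP-D3(BJ)/def2-SVP in the gas phase on path 4.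

What is the verdict? In the calculation, path 3 is favoured over path 4, of the paths computed. How wide is the gap between these two? Both make the same bonds, and going from path 4 to path 3 lowers the barrier in electronic energy above the separated molecules at ωB97M-V/def2-TZVP//B3LYP-D3(BJ)/def2-SVP in the gas phase by 1.3 kcal/mol, from 17.0 kcal/mol to 15.7 kcal/mol. And across the pairings? Here going from path 1 to path 3 lowers the barrier in electronic energy above the separated molecules at ωB97M-V/def2-TZVP//B3LYP-D3(BJ)/def2-SVP in the gas phase by 2.3 kcal/mol, from 18.0 kcal/mol to 15.7 kcal/mol.

What sets the four saddle points apart? Ask how evenly the changing bonds move. The computed values stand in rising order of the synchronicity at the transition state: path 3, 0.70, and path 1, 0.71, about the same; path 4, 0.78, and path 2, 0.80, about the same.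

One quantity is left, the energy of each product side. You find, in rising order of the reaction energy in electronic energy between the separate, relaxed molecules of the two sides at ωB97M-V/def2-TZVP//B3LYP-D3(BJ)/def2-SVP in the gas phase: path 3, -36.0 kcal/mol, and path 4, -36.0 kcal/mol, about the same; path 1, -34.9 kcal/mol, and path 2, -34.9 kcal/mol, about the same. Does the reaction energy go along with the barrier here? Among the four paths, in every pair that differs in both, the lower barrier in electronic energy above the separated molecules at ωB97M-V/def2-TZVP//B3LYP-D3(BJ)/def2-SVP in the gas phase goes with the lower reaction energy between the separate, relaxed molecules of the two sides; in two further pairs the barrier differs though the reaction energy does not.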